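The bonds made and broken in `CC(=O)[N:5]=[S@:4](C(F)F)[CH2:8][C:2](C)=[CH2:1]>>CC(=O)[N:5]([CH2:1][C:2](C)=[CH2:8])[S:4]C(F)F` are C1-N5, new on the product side, and C8-S4, gone from it. As drawn, from left to right, this step is a [2,3] rearrangement of an allyl sulfilimine to an N-allyl sulfenamide. The reactant `[CH2:1]=[C:2](C)[CH2:8][S@:4](=[N:5]C(C)=O)C(F)F` is a sulfilimine whose sulfur, S4, is drawn as a stereocentre with three substituents: N5 through a double bond, a difluoromethyl group, and the methylene carbon C8. N5 carries an acetyl group. C8 is joined to C2, which bears a methyl group and a double bond to the terminal methylene carbon C1. The product `[CH2:8]=[C:2](C)[CH2:1][N:5]([S:4]C(F)F)C(C)=O` is a sulfenamide in which N5 has three substituents: the acetyl group, S4 and C1. S4 is bonded to N5 and to the carbon of the difluoromethyl group, and it is drawn with no stereocentre. The sulfur-nitrogen bond is drawn double in the reactant and single in the product. Within the three-carbon unit, C2-C8 rises to a double bond and C1-C2 drops to a single bond. C1 is a methylene carbon attached to N5 on the product side, and C8 is the terminal methylene carbon of the alkene there. One set of geometries, optimised at B3LYP-D3(BJ)/def2-SVP, serves both levels; a reaction energy is the difference between the reactant and the product, each at its lowest located minimum; all energies are electronic energies in the gas phase. The reaction energy of this step is -26.7 kcal/mol at M06-2X/def2-TZVP, -25.9 kcal/mol at ωB97M-V/def2-TZVP: the reaction energy shifts by +0.8 kcal/mol. Over 70 counted steps of this class, the shift has its median at +1.2 kcal/mol; +0.4 kcal/mol to +1.8 kcal/mol holds eight of ten; among those counted, this step lies inside that span. Given a further step of the class, its reaction energy at M06-2X/def2-TZVP plus 1.2 kcal/mol stands for the one at ωB97M-V/def2-TZVP; 0.8 kcal/mol is the margin, as far as that span reaches from the median; it is the shift's spread that the margin measures: how near either level comes to the true value is another matter; in this class the margin exceeds half of the median shift (0.8 kcal/mol against 1.2 kcal/mol): eight of ten counted steps shift the same way, by anything from +0.4 kcal/mol to +1.8 kcal/mol, so the rule gives the direction rather than the size. On this step: -26.7 kcal/mol plus 1.2 kcal/mol gives -25.5 kcal/mol; the value computed at ωB97M-V/def2-TZVP is -25.9 kcal/mol; the difference, 0.4 kcal/mol, is inside the margin; the rule aside, 0.8 kcal/mol separates the value at M06-2X/def2-TZVP from the value at ωB97M-V/def2-TZVP.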